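`CC(C)[C:4]#[N+:6][O-:9].C[C:5]#[C:1]CO>>CC(C)[c:4]1[n:6][o:9][c:5](C)[c:1]1CO`

`CC(C)[C:4]#[N+:6][O-:9].CC[C:1]#[C:5]C>>CC[c:1]1[c:4](C(C)C)[n:6][o:9][c:5]1C`

Each of the two reactions drawn here, read from left to right, is a 1,3-dipolar cycloaddition of a nitrile oxide to an alkyne.

One change separates the two structures: C1 of the alkyne carries a hydroxymethyl group in the hydroxymethyl member and an ethyl group in the ethyl member. That group sits directly on C1, an atom of the triple bond and one end of a bond that forms. In the hydroxymethyl member, the hydroxyl oxygen stands on the carbon attached to C1 and takes part in no drawn bond change. The other alkyne carbon, C5, carries a methyl group in both members. The partner is the same molecule both times, isopropyl nitrile oxide: an isopropyl group on C4, then the chain C4, N6, O9, with a formal positive charge on N6 and a formal negative charge on O9.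

Two bonds form in each reaction: C4-C1 and O9-C5. No bond breaks in the drawing. C1-C5 and C4-N6, both triple as drawn, end up as bonds of a five-membered ring containing C4, N6, O9, C5 and C1. Each product is a neutral isoxazole, with the isopropyl group on C4, the methyl group on C5 and the member's own group on C1.

The kind of energy and the medium stay the same throughout: electronic energy, in the gas phase; for either member a barrier is the height above the separated molecules; the geometries come from B3LYP-D3(BJ)/def2-SVP for both levels; at 1.0 kcal/mol or less a gap counts as too close to call. The hydroxymethyl member comes to a barrier of 18.2 kcal/mol at M06-2X/def2-TZVP, the ethyl member to one of 19.7 kcal/mol: the two lie 1.5 kcal/mol apart, and the hydroxymethyl member has the lower barrier. The barriers at ωB97M-V/def2-TZVP are 15.1 kcal/mol for the hydroxymethyl member and 16.4 kcal/mol for the ethyl member; the hydroxymethyl member's is the lower by 1.3 kcal/mol. The change from M06-2X/def2-TZVP to ωB97M-V/def2-TZVP moves the hydroxymethyl member's barrier by -3.1 kcal/mol and the ethyl member's by -3.3 kcal/mol; the gap between the two, counted as the ethyl member's barrier less the hydroxymethyl member's, changes from +1.5 kcal/mol to +1.3 kcal/mol, by 0.2 kcal/mol. With 182 pairs of 139 reactions of this class counted, barriers move by 3.1 kcal/mol in the median, gaps by 0.2 kcal/mol, each taken without its sign; in eight of ten pairs the gap moves by 0.5 kcal/mol at most; where the gap is called at M06-2X/def2-TZVP, in 95 pairs, the order holds at ωB97M-V/def2-TZVP in 88, turns in none and is too close to call in 7; the count takes in this pair too. With a further pair of the class in view, what the gap is at M06-2X/def2-TZVP serves as the estimate at ωB97M-V/def2-TZVP, and eight of ten stay within 0.5 kcal/mol of that; a single barrier is another matter: its median move, 3.1 kcal/mol, is at least twice the gap's, 0.2 kcal/mol; the 0.5 kcal/mol comes from the spread of the gaps' moves and says nothing of the error of either level. Here the gap moves by 0.2 kcal/mol, which is within the allowance of 0.5 kcal/mol; the hydroxymethyl member has the lower barrier at M06-2X/def2-TZVP and at ωB97M-V/def2-TZVP alike: the order holds.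

How often such an estimate holds was counted on some computed cases of the class; for further cases it may hold less often.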